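`COc1ccc2c(c1)CC[C@@H](c1ccccc1OC)[C:2]2=[O:5].[RuH:6]<-1<-2<-3<-4<-5<-6(<-[c]7([cH]2[c]3(C)[cH]4[c]5([cH]67)C)C)[N](CC[NH2:4]1)S(=O)(=O)c1ccc(C)cc1`

A: Start with the organic partner, a ketone with C2 as its carbonyl carbon and O5 as its oxygen. C2 sits in a six-membered ring fused to a benzene ring that carries a methoxy group, and a methoxyphenyl group sits on the ring carbon bonded to C2. In the drawing it is a separate molecule, bound to no metal.

B: Here is the step: `COc1ccc2c(c1)CC[C@@H](c1ccccc1OC)[C:2]2=[O:5].[RuH:6]<-1<-2<-3<-4<-5<-6(<-[c]7([cH]2[c]3(C)[cH]4[c]5([cH]67)C)C)[N](CC[NH2:4]1)S(=O)(=O)c1ccc(C)cc1>>COc1ccc2c(c1)CC[C@@H](c1ccccc1OC)[C@H:2]2[OH:5].[Ru:6]<-1<-2<-3<-4<-56([N](CC[NH:4]6)S(c6ccc(C)cc6)(=O)=O)<-[c]6([cH]5[c]4(C)[cH]1[c]2(C)[cH]36)C`. Ru6 carries the hydride H6, and N4 carries H4. At the start Ru6 bears mesitylene and a tosylated ethylenediamine.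

A: What kind of step is this?

B: In kind, the step is a transfer of two hydrogens, one from ruthenium and one from nitrogen, to a carbonyl group. As the drawing has it, C2-H6 and O5-H4 form, and Ru6-H6 and N4-H4 break. Both energies and geometries come from OrbMol v2, which is a neural network potential.

A: What did the forecaster reason?

B: The forecaster had the drawing, the kind of step, the method and a note on the starting form, but no number. The forecaster expected one concerted but asynchronous outer-sphere step, with H6 leaving the metal for C2 first and H4 following from N4 to O5, pulled by the charge building on oxygen. It reasoned that the metal and N4 needed no vacant site, and it took the outset to be a hydrogen-bonded pair whose attraction was already banked. It judged that the methoxy group on the fused ring and the crowding from the methoxyphenyl group would each raise the barrier a little. It expected contact between the aromatic ring on C2 and the mesitylene to offset part of that cost, and it reasoned that the tosyl group would help the proton leg. It judged the finish near neutral and slightly uphill, weighing the lost carbonyl conjugation against nitrogen-to-metal donation in the amide and a hydrogen bond from the new alcohol. It expected a moderately central saddle for the hydride, with metal-hydrogen contact persisting through it.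

A: What did the calculation find?

B: The two molecules form a single complex at the start and at the end. The aromatic ring on C2 faces the ring ligand of Ru6, and the opposite arrangement was not computed. OrbMol v2 approximates ωB97M-V/def2-TZVPD; a small network trained at this level on like steps corrected its electronic energies. Zero-point energy is missing from the electronic energies, and a hydrogen moves in this step. The scale is gas-phase electronic energy, from the starting form. The computation finds a climb of 25.4 kcal/mol to the saddle point. Just one starting conformer and arrangement of the partners was followed. On the barrier the forecaster gave 10.0 kcal/mol, which is 15.4 kcal/mol too low. The step ends 14.4 kcal/mol above its start. For the end minus the start the forecast came to 3.0 kcal/mol, 11.4 kcal/mol too low. That leaves 11.0 kcal/mol for the reverse step.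

A: And the hydrogens at the top?

B: The hydride still bridges metal and carbon at the transition state, nearer to carbon, while the proton is on the move. C2-H6 is 1.25 Å at the top. For C2-H6 at the saddle point the guess was 1.52 Å, 0.27 Å too long. Ru6-H6 is 1.88 Å at the top. The forecast of 1.74 Å for Ru6-H6 at the saddle lay 0.14 Å too short. N4-H4 is 1.20 Å at the top, and O5-H4 is 1.29 Å at the top. At the top the angle Ru6-H6-C2 comes to 151°, and the angle N4-H4-O5 is 167° at the top. O5-C2 is 1.32 Å at the top, and Ru6-N4 is 2.08 Å at the top.

A: What stays open?

B: No bond lengths are given for the start and the end, as too few were checked. A stop on the way, at an ion pair in which only the hydride has moved, is not ruled out by this method, and it would mean a second saddle point.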